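The bonds to make in `CC(=O)[N-:9][N+:7](C)=[CH2:2].C[Se][CH:8]=[CH2:5]>>C[Se][C@H:8]1[CH2:2][N:7](C)[N:9](C(C)=O)[CH2:5]1` are C2-C8 and N9-C5. As drawn, from left to right, this step is a 1,3-dipolar cycloaddition of an azomethine imine to an alkene. On the other side of the ledger, C2-N7 drops to a single bond and C8-C5 drops to a single bond; no bond breaks.

Take the azomethine imine as drawn. Its reacting part is a chain of three atoms: C2, N7 and N9. C2 is a methylene end, carrying two hydrogens and double-bonded to N7. N7 carries the formal positive charge and a methyl group. N9 carries the formal negative charge and an acetyl group, with the carbonyl carbon bonded to N9. The two ends of the chain are C2 and N9, and these are the atoms that take up the new bonds.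

The alkene is a vinyl group on selenium. C8 bears one hydrogen and the methylseleno group, with selenium bonded to C8 and to a methyl group. C5 is a methylene end with two hydrogens. The labels pair the ends: C2 goes to C8, the carbon with selenium, and N9 goes to C5, the unsubstituted methylene.

The product has one new five-membered ring, made up of C2, N7, N9, C5 and C8, with the two nitrogens adjacent, and it carries no formal charges. N7 keeps its methyl group and N9 its acetyl group, and each nitrogen now has three single bonds. C8 now bears hydrogen, the methylseleno group, C2 and C5, and it is drawn as a stereocentre.

On geometries from B3LYP-D3(BJ)/def2-SVP throughout: electronic energies in the gas phase, with barriers from the separated molecules. From B3LYP-D3(BJ)/def2-SVP to B3LYP-D3(BJ)/def2-TZVP this step's barrier goes from 6.0 kcal/mol to 9.9 kcal/mol: by +3.9 kcal/mol. For that change the class's median is +4.2 kcal/mol over 95 steps computed alike; eight of ten lie between +3.5 kcal/mol and +5.0 kcal/mol; this step lies inside that span. For a next step of this class computed alike: add the class's median to the barrier at B3LYP-D3(BJ)/def2-SVP and allow for 0.8 kcal/mol: in eight of ten or more of these steps the sum lay that near the barrier at B3LYP-D3(BJ)/def2-TZVP. For this step too the sum came within the allowance: 10.2 kcal/mol, 0.3 kcal/mol from its barrier at B3LYP-D3(BJ)/def2-TZVP; with nothing added the two barriers lie 3.9 kcal/mol apart; this step is itself among the 95 steps counted.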